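An isopropyl group on one reacting carbon and two methyl groups on another are what stand out in this drawing: `CC(C)[C:3]#[N+:1][O-:5].C[C:9](C)=[CH2:7]>>CC(C)[C:3]1=[N:1][O:5][CH2:7][C:9]1(C)C`. The step drawn here, read from left to right, is a 1,3-dipolar cycloaddition of a nitrile oxide to an alkene.

In the nitrile oxide `CC(C)[C:3]#[N+:1][O-:5]` the reacting atoms are a chain of three, C3, N1 and O5. C3 is the carbon end of that chain: it bears the isopropyl group, whose branching carbon holds one hydrogen and two methyl groups, and it has no hydrogen of its own. C3 is joined to N1 by a triple bond, and N1 to O5 by a single bond. N1 carries a formal positive charge, O5 a formal negative one, and neither has any other group on it.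

In the alkene `C[C:9](C)=[CH2:7]` the double bond C9-C7 has two unlike ends. C9 bears two methyl groups and no hydrogen; C7 is a methylene end with two hydrogens and no carbon group.

Two bonds form in this step. C3-C9 joins the carbon that bears the isopropyl group to the carbon that bears the two methyl groups. O5-C7 joins the oxygen to the methylene end. C3-N1 drops to a double bond, and C9-C7 drops to a single bond. At the transition state the reacting atoms form a ring of five atoms.

The product `CC(C)[C:3]1=[N:1][O:5][CH2:7][C:9]1(C)C` has a new five-membered ring holding one oxygen and one nitrogen, with no formal charges. In it, C3 keeps the isopropyl group, C9 its two methyl groups, and C7 its two hydrogens.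

Counted from the separated molecules: electronic energies, gas phase, geometries from B3LYP-D3(BJ)/def2-SVP throughout. +3.0 kcal/mol: by so much this step's barrier moves from B3LYP-D3(BJ)/def2-SVP, 12.8 kcal/mol, to B3LYP-D3(BJ)/def2-TZVP, 15.8 kcal/mol. Its class, 1,453 steps computed alike, has a median of +2.9 kcal/mol for that change, with eight of ten from +2.1 kcal/mol to +4.0 kcal/mol: this step lies inside that span. In eight of ten or more of these steps the class's median, added to the barrier at B3LYP-D3(BJ)/def2-SVP, gave the barrier at B3LYP-D3(BJ)/def2-TZVP to within 1.1 kcal/mol: on a next step of the class computed alike allow for that much. On this step itself 12.8 kcal/mol with the median added gives 15.7 kcal/mol, 0.1 kcal/mol from the 15.8 kcal/mol at B3LYP-D3(BJ)/def2-TZVP: within that allowance.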